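`COC(=O)CC[C:2](=[O:8])[CH2:5][SiH3:6]>>COC(=O)CC[C:2]([O:8][SiH3:6])=[CH2:5]` is the (methoxycarbonyl)methyl member and `CCOC(=O)C[C:2](=[O:8])[CH2:5][SiH3:6]>>CCOC(=O)C[C:2]([O:8][SiH3:6])=[CH2:5]` is the ethoxycarbonyl member. The two reactions shown share their class: either one, taken from left to right as drawn, is a 1,3-shift of a silyl group from carbon to oxygen.

Both members share the same reacting core: the carbon C2, the oxygen O8, the carbon C5 and the silicon Si6. On the left-hand side of each reaction stands a ketone, with O8 on C2 as its carbonyl oxygen and with C5 as a methylene carbon between C2 and the silyl group. On the right-hand side stands a silyl enol ether with C5 as its terminal methylene carbon. The right-hand side has the new bond Si6-O8, and Si6-C5 is lost; C5-C2 rises to a double bond, and C2-O8 drops to a single bond. The third substituent on C2 is an unlabelled methylene carbon, and this carbon bears the one group that differs: a (methoxycarbonyl)methyl group in the (methoxycarbonyl)methyl member, an ethoxycarbonyl group in the ethoxycarbonyl member. On each side of both reactions, this one carbon separates that group from C2. The ester carbonyl carbon is bonded directly to the unlabelled carbon in the ethoxycarbonyl member and lies one methylene carbon beyond it in the (methoxycarbonyl)methyl member.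

The four reaction energies are electronic energies, computed for the gas phase; which member has the lower, that is the more negative, reaction energy is said only for differences above 1.0 kcal/mol; a reaction energy is, for both members, the difference between the reactant and the product, each at its lowest located minimum, left-hand side subtracted from right-hand side; reactants and products keep the structures optimised at B3LYP-D3(BJ)/def2-SVP, at whichever level their energy is computed. At M06-2X/def2-TZVP the (methoxycarbonyl)methyl member shows a reaction energy of -9.5 kcal/mol, the ethoxycarbonyl member one of -10.9 kcal/mol: a difference of 1.4 kcal/mol, and the ethoxycarbonyl member lies lower. Taken at ωB97M-V/def2-TZVP, the reaction energy is -6.0 kcal/mol in the (methoxycarbonyl)methyl member's case and -7.7 kcal/mol in the ethoxycarbonyl member's; the ethoxycarbonyl member's reaction energy is the lower of the two, by 1.7 kcal/mol. On paper, the ethoxycarbonyl member's reaction forwards and the (methoxycarbonyl)methyl member's backwards add up to an exchange, whose energy is the ethoxycarbonyl member's reaction energy less the (methoxycarbonyl)methyl member's. From M06-2X/def2-TZVP to ωB97M-V/def2-TZVP, +3.5 kcal/mol is the shift of the (methoxycarbonyl)methyl member's reaction energy and +3.2 kcal/mol that of the ethoxycarbonyl member's; the difference between the two changes by 0.3 kcal/mol, from -1.4 kcal/mol to -1.7 kcal/mol. From 185 reactions of this class 196 pairs were formed and counted: the median sizes are 3.0 kcal/mol for the shift of a reaction energy and 0.3 kcal/mol for the change of a difference; in eight pairs out of ten the change stays at 0.6 kcal/mol or less; a lower member can be named at M06-2X/def2-TZVP in 144 pairs: at ωB97M-V/def2-TZVP the same member is lower in 134, the other in none, and the call is too close in 10; this pair was itself counted. If a further pair from the class is to be judged, the difference at M06-2X/def2-TZVP is kept as the estimate at ωB97M-V/def2-TZVP, with 0.6 kcal/mol either way covering eight cases out of ten; the ranking is kept in 134 of 144 ranked pairs; single reaction energies are shifted at least twice as much, 3.0 kcal/mol against 0.3 kcal/mol in the median; the counts compare one setting with the other and give no verdict on either level. For this pair the rule is off by 0.3 kcal/mol, a miss within the 0.6 kcal/mol that covers eight pairs in ten; and the ethoxycarbonyl member keeps the lower reaction energy from M06-2X/def2-TZVP to ωB97M-V/def2-TZVP.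

How often such an estimate holds was counted on some computed cases of the class; for further cases it may hold less often.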